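`N[C:7](O[N:2]=[CH2:6])=[O:4]`

Which bonds have to be made and broken among C7, N2, C6 and O4 in `N[C:7](O[N:2]=[CH2:6])=[O:4]>>N[C:7]12O[N:2]1[CH2:6][O:4]2`, and how high is the barrier of that step?

The class of this step gathers steps that start from one molecule, drawn from two public data sets and recomputed alike, in each of which, as here, a carbon-nitrogen bond forms, a carbon-oxygen bond forms, a carbon-nitrogen double bond becomes a single bond and a carbon-oxygen double bond becomes a single bond. The sorting looks at the changing bonds and at which of them share an atom, at nothing beyond in the molecule; the members hold up to 8 non-hydrogen atoms.

C7-N2 and C6-O4 are the two new bonds. The drawing shows no bond that breaks outright: C7-O4 drops to a single bond, and C6-N2 drops to a single bond. The reactant is one open-chain molecule. C6 is a methylene end, bearing two hydrogens and doubly bonded to N2. N2 carries one further atom, an unlabelled oxygen, and that oxygen links it to C7. C7 is a carbonyl carbon: it holds the double bond to O4, the linking oxygen and an amino group. O4 is bonded to C7 alone. The chain C6, N2, linking oxygen, C7, O4 has C6 and O4 as its ends, and N2 and C7 stand one oxygen apart. The product has two rings and no double bond: a three-membered ring of C7, N2 and the linking oxygen shares the new C7-N2 bond with a four-membered ring of C7, N2, C6 and O4. C7 now bears four single bonds, to the amino nitrogen, the linking oxygen, N2 and O4, and N2 bears three.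

Both barriers are electronic energies in the gas phase, counted from the minimum at the reactant end of the path, on geometries from B3LYP-D3(BJ)/def2-SVP. At B3LYP/def2-SVP this step's barrier is 55.5 kcal/mol, at B3LYP-D3(BJ)/def2-SVP 55.8 kcal/mol: a move by +0.3 kcal/mol. Eight of ten of the 36 steps of its class computed alike show a move between -0.9 kcal/mol and +0.3 kcal/mol, with a median of -0.1 kcal/mol: this step lies at the upper edge of that span. A small median move, -0.1 kcal/mol: the allowance is what to mind; what carries over to a next step computed alike is the barrier at B3LYP/def2-SVP plus the class's median, with an allowance of 0.8 kcal/mol, as an estimate of the barrier at B3LYP-D3(BJ)/def2-SVP: of the steps counted, eight of ten or more bear that out. With nothing added this step's barriers at B3LYP/def2-SVP and at B3LYP-D3(BJ)/def2-SVP lie 0.3 kcal/mol apart; the sum with the median, 55.4 kcal/mol, is 0.4 kcal/mol off, within the allowance; on this step the median added makes the miss larger, not smaller. This step belongs to the 36 steps counted.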